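`C[C:5]1=[C:9](N)[NH:2][CH2:8][CH2:1]O1`

A methyl group on C5 and an amino group on C9 stand at the reacting atoms in the drawn reaction, `C[C:5]1=[C:9](N)[NH:2][CH2:8][CH2:1]O1>>C[C@:5]1(/[C:9](N)=[NH+:2]\[CH2-:8])O[CH2:1]1`. This step is classed by the bonds that change in it: a carbon-carbon bond forms, a carbon-carbon bond breaks, a carbon-nitrogen single bond becomes a double bond and a carbon-carbon double bond becomes a single bond; the other members are steps that start from one molecule, taken from a public data set and computed anew, that share this pattern. Membership goes by the changing bonds and by which of them share an atom, not by what else the molecule bears; the largest member has 9 non-hydrogen atoms.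

The reactant is a neutral molecule with one ring of six atoms: C5, C9, N2, C8, C1 and an oxygen, in that order round the ring. C5 and C9 are the two ends of the ring's double bond. The ring oxygen stands between C5 and C1, N2 carries one hydrogen, and C8 and C1 are neighbouring methylene carbons. The step forms C1-C5, a bond to the carbon that already holds the ring oxygen, and it breaks C1-C8. C9-C5 drops to a single bond. The six-membered ring is gone, and the new ring has three atoms: C1, C5 and the oxygen. C5 is now a stereocentre, bearing the methyl group, the oxygen, C1 and C9. C9 bears the amino group and a double bond to N2, which carries its hydrogen and a formal positive charge. C8, bonded to N2 alone, is a methylene end with a formal negative charge.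

In this class one molecule passes through the saddle point; its barriers here are measured from the minimum at the reactant end of the path, at B3LYP-D3(BJ)/def2-SVP, gas phase, on that level's own geometries and harmonic frequencies. At absolute zero the vibrations still hold energy, the zero-point energy; its change up to the saddle point corrects the electronic barrier. This step's barrier: 85.0 kcal/mol in electronic energy, 81.4 kcal/mol with zero-point energy; the correction is -3.6 kcal/mol. The class is counted over 36 steps: their median correction is -2.8 kcal/mol, and four in five of them fall between -3.6 kcal/mol and -1.4 kcal/mol; the step told here lies at the lower end of that range. With only the electronic barrier of a further step in hand: take off 2.8 kcal/mol, keep 1.4 kcal/mol as margin; at least four of five counted steps lay inside. Applied here the rule yields 82.2 kcal/mol, the calculation 81.4 kcal/mol; that leaves 0.8 kcal/mol, which is inside the margin.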